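The nitro member is drawn as `[CH2:8]=[N+:1]=[N-:2].C[C:6]([N+](=O)[O-])=[CH2:3]>>C[C@@:6]1([N+](=O)[O-])[N:2]=[N:1][CH2:8][CH2:3]1`, and the methoxymethyl member as `[CH2:8]=[N+:1]=[N-:2].COC[C:6](C)=[CH2:3]>>COC[C@:6]1(C)[N:2]=[N:1][CH2:8][CH2:3]1`.

The two reactions shown share their class: either one, taken from left to right as drawn, is a 1,3-dipolar cycloaddition of a diazo compound to an alkene.

The left-hand side of both the nitro member and the methoxymethyl member holds the same diazomethane, with its chain C8, N1, N2, and an alkene whose methylene end, C3, is double-bonded to C6, which also carries a methyl group. The right-hand side of each is a single molecule, a five-membered ring running C6, N2, N1, C8, C3. The C8-C3 bond and the N2-C6 bond are new on that side. C3-C6 drops to a single bond, and C8-N1 drops to a single bond. The formal charges on N1 and N2 are gone. The changed group stands on C6 itself, an atom whose bonds change: the nitro member has a nitro group joined through its nitrogen, and the methoxymethyl member has a methoxymethyl group joined through its methylene carbon. On the right-hand side the group stands on that same atom, now a ring carbon bonded to N2 and C3.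

Both reaction energies are defined alike: the difference between the separate, relaxed molecules of the two sides, with the left-hand side subtracted; gas phase and electronic energy are common to the four reaction energies; structures are not part of the comparison: reactants and products are those optimised at B3LYP-D3(BJ)/def2-SVP for both levels; lower means more negative or less positive, and a lower member is named only where the two differ by more than 1.0 kcal/mol.

The nitro member's reaction energy at B3LYP/def2-SVP amounts to -27.8 kcal/mol, the methoxymethyl member's to -30.7 kcal/mol: a difference of 2.9 kcal/mol, and the methoxymethyl member lies lower.

At B3LYP-D3(BJ)/def2-SVP, -33.6 kcal/mol is computed as the reaction energy of the nitro member, -36.0 kcal/mol as that of the methoxymethyl member; the two differ by 2.4 kcal/mol, with the methoxymethyl member the lower.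

Subtracting the nitro member's reaction energy from the methoxymethyl member's gives the energy of a formal exchange: the methoxymethyl member's reaction forwards, the nitro member's backwards.

The nitro member's reaction energy shifts by -5.8 kcal/mol between B3LYP/def2-SVP and B3LYP-D3(BJ)/def2-SVP; the methoxymethyl member's shifts by -5.3 kcal/mol: the difference goes from -2.9 kcal/mol to -2.4 kcal/mol, a change of 0.5 kcal/mol.

Within the class (132 counted pairs from 150 reactions), the median shift of a reaction energy is 6.6 kcal/mol in size, the median change of a difference 0.5 kcal/mol; eight in ten differences change by 1.1 kcal/mol or less; of 91 pairs with a lower member at B3LYP/def2-SVP, that member is still the lower at B3LYP-D3(BJ)/def2-SVP in 80, the other one in none, and the call is too close in 11; that count includes this pair.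

Given a further pair from this class, the difference at B3LYP/def2-SVP is kept as the estimate at B3LYP-D3(BJ)/def2-SVP, with 1.1 kcal/mol either way covering eight cases out of ten; of the 91 ranked pairs the ranking survives in 80; single reaction energies are shifted at least twice as much, 6.6 kcal/mol against 0.5 kcal/mol in the median; the 1.1 kcal/mol reflects how the differences scatter, not how accurate either level is.

Held against that rule, this pair's difference changes by 0.5 kcal/mol, within the rule's 1.1 kcal/mol; the ranking is the same both times: the methoxymethyl member lies lower at B3LYP/def2-SVP and at B3LYP-D3(BJ)/def2-SVP.

How often such an estimate holds was counted on some computed cases of the class; for further cases it may hold less often.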